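`CS[C:3](=[S:8])[O:4][C@@:7]1(C(C)=O)CCCC[CH2:1]1`

Notes to self, left side first. C7 is a ring carbon carrying an acetyl group and the oxygen O4. Its ring neighbour C1 is a methylene, and one of its two hydrogens is H1. O4 links C7 to C3, and C3 bears a methylsulfanyl group and the thione sulfur S8. As drawn: `CS[C:3](=[S:8])[O:4][C@@:7]1(C(C)=O)CCCC[CH2:1]1>>CS[C:3]([SH:8])=[O:4].CC(=O)[C:7]1=[CH:1]CCCC1`. The step drawn here, read from left to right, is a Chugaev elimination.

The reactant `CS[C:3](=[S:8])[O:4][C:7]1(C(C)=O)CCCC[CH2:1]1` is one molecule, and its carbocycle is a six-membered ring. The right side has two separate molecules. In `CS[C:3](=[O:4])[SH:8]`, C3 carries the methylsulfanyl group, a double bond to O4, and S8, which now bears the former H1. The other one, `CC(=O)[C:7]1=[CH:1]CCCC1`, is an acetylcyclohexene, with the acetyl group on C7 and one hydrogen left on C1.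

New on the product side: H1-S8. Gone: H1-C1 and C7-O4. H1 passes from C1 to S8, and O4 leaves C7 for good. C1-C7 rises to a double bond, which stands directly next to the carbonyl of the acetyl group. O4-C3 rises to a double bond as well, and C3-S8 drops to a single bond.

All energies are electronic energies in the gas phase; the geometries come from B3LYP-D3(BJ)/def2-SVP and stay the same at both levels; a reaction energy is the difference between the separate, relaxed molecules of the two sides. For this step the calculation gives a reaction energy of -0.6 kcal/mol at M06-2X/def2-TZVP and of -1.0 kcal/mol at ωB97M-V/def2-TZVP: a shift of -0.4 kcal/mol. Among the 148 steps counted for this class, the same change of level shifts the reaction energy by -0.8 kcal/mol in the median, by -1.5 kcal/mol to -0.3 kcal/mol in eight of ten; among those counted, this step lies inside that span. For a further step of this class, the estimate of the reaction energy at ωB97M-V/def2-TZVP is the value at M06-2X/def2-TZVP less 0.8 kcal/mol, with a margin of 0.7 kcal/mol (how far the span above reaches from its median); such a margin covers the move from one level to the other and says nothing of the error left at the second. This step by the rule: -0.6 kcal/mol less 0.8 kcal/mol comes to -1.4 kcal/mol, against -1.0 kcal/mol at ωB97M-V/def2-TZVP, 0.4 kcal/mol away, inside the margin.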